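`C[S@@:2](=[N:8]S(=O)(=O)C(F)F)[C:7](C)(C)[CH3:6]`

Reactant first. S2 carries a methyl group and C7, and it is drawn with a double bond to N8 and a defined configuration. N8 carries a sulfonyl group whose sulfur bears a difluoromethyl group. C7 carries three methyl carbons, and C6, the one labelled, holds H6. The reaction as drawn: `C[S@@:2](=[N:8]S(=O)(=O)C(F)F)[C:7](C)(C)[CH3:6]>>C[S:2][NH:8]S(=O)(=O)C(F)F.C[C:7](C)=[CH2:6]`. As drawn, from left to right, this step is a syn elimination of a sulfilimine over five centres, the nitrogen taking the beta hydrogen, giving an alkene and a sulfenamide.

No formal charges are drawn on any of the three molecules. H6 passes from C6 to N8: H6-C6 breaks and H6-N8 forms. C7-S2 breaks too, which separates the carbon skeleton from the sulfur. C6-C7 rises to a double bond. In the alkene, C7 holds two methyl groups and C6 is a methylene end. In the sulfenamide, S2 has just two neighbours, its methyl group and N8, with the sulfur-nitrogen link drawn single and no configuration marked at S2. N8 there bears the former H6, S2 and the sulfonyl group.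

Each barrier stands above the reactant at its lowest located minimum; one level serves throughout, B3LYP-D3(BJ)/def2-SVP, and the energies are electronic; the geometries are those optimised in the gas phase, and a solvent model enters by single-point energies on them. In the gas phase this step's barrier is 19.9 kcal/mol; in a conductor-like polarizable continuum model of acetonitrile it is 21.8 kcal/mol; the shift with the change of medium is +1.9 kcal/mol. Taking the 75 counted steps of the class together, the shift of the barrier has +3.2 kcal/mol as its median and +1.2 kcal/mol to +4.6 kcal/mol as the span of eight in ten; this step is one of the counted; it lies within that span. When a further step of the class is taken up, the barrier in the conductor-like model of acetonitrile is estimated as the one in the gas phase plus 3.2 kcal/mol, in most cases within 2.0 kcal/mol, the span's greatest distance from the median; the margin tells how well the one medium's barrier can stand in for the other's, nothing on the continuum model's accuracy; more than half of the median shift is margin here (2.0 kcal/mol of 3.2 kcal/mol): the direction carries to a further step, the size much less so. Carried out on this step, the rule gives 19.9 kcal/mol plus 3.2 kcal/mol, that is 23.1 kcal/mol; the calculation in the conductor-like model of acetonitrile gives 21.8 kcal/mol, so that 1.3 kcal/mol lies between the two, inside the margin; the barrier in the gas phase, left as it is, lies 1.9 kcal/mol from the value computed in the conductor-like model of acetonitrile.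

How often such an estimate holds was counted on some computed cases of the class; for further cases it may hold less often.

This step's gas-phase barrier is better taken from ωB97M-V/def2-TZVP, which on the same geometries gives 32.9 kcal/mol.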